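`C[Se@@:8](=[O:1])[CH2:5][CH2:3]C(F)(F)F`

The ring in which the bonds change has five atoms, Se8, O1, H3, C3 and C5, and all but the hydrogen carry their labels in the reaction as drawn: `C[Se@@:8](=[O:1])[CH2:5][CH2:3]C(F)(F)F>>C[Se:8][OH:1].FC(F)(F)[CH:3]=[CH2:5]`. As drawn, from left to right, this step is a selenoxide syn elimination. On the left stands the selenoxide, whose selenium atom Se8 carries a methyl group, a double bond to O1 and a three-carbon chain attached through C5. In that chain, C5 is a methylene carbon, and the next carbon, C3, bears H3 and the trifluoromethyl group. Se8 is drawn as a stereocentre in this molecule. On the right stand two molecules. One is a small selenium compound in which Se8 bears a methyl group and a hydroxyl group made up of O1 and the former H3. The other is trifluoropropene, an alkene with the trifluoromethyl group on C3 and a methylene end at C5. H3-O1 is the new bond on the product side. H3-C3 and C5-Se8 are gone. Se8-O1 drops to a single bond. C3-C5 rises to a double bond. In this class one molecule becomes two; energies, geometries and harmonic frequencies alike come from B3LYP-D3(BJ)/def2-SVP, gas phase; both reaction energies are taken between the separate, relaxed molecules of the two sides, the reactant side's energy being taken off the product side's. A correction of -2.3 kcal/mol leads from this step's reaction energy of 6.0 kcal/mol in electronic energy to 3.7 kcal/mol with zero-point energy. The correction is a change in zero-point energy, the energy that every vibration keeps even at absolute zero: where one molecule splits, some of its vibrations turn into translation and rotation of the two parts, which takes from the product side's zero-point energy. For the 8,144 computed steps of whatever class in which one molecule becomes two, the largest with 24 non-hydrogen atoms, -3.8 kcal/mol is the median correction, and from -5.0 kcal/mol to -2.4 kcal/mol lie four in five; where no class is known, take 3.8 kcal/mol off the electronic reaction energy and keep a margin of 1.4 kcal/mol. Within the class, over 106 counted steps, the correction has its median at -2.3 kcal/mol; -2.7 kcal/mol to -1.9 kcal/mol holds four of five; this step lies inside that range. The class's rule gives a further step's reaction energy with zero-point energy as its electronic reaction energy less 2.3 kcal/mol, give or take 0.4 kcal/mol, that range's farthest reach from its median; the margins told here describe the correction's spread, not the reaction energy's accuracy. Worked on this step, the rule by the count of molecules gives 2.2 kcal/mol; computed: 3.7 kcal/mol; 1.5 kcal/mol apart, outside the count's margin of 1.4 kcal/mol. With the class's median, 6.0 kcal/mol less 2.3 kcal/mol, the estimate for this step, 3.7 kcal/mol, meets the computed value to the tenth; here the class's rule comes nearer.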